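Two bonds have to be made in `[CH:6]#[N+:7][O-:4].CC[CH:8]=[S:2]>>CC[C@@H:8]1[O:4][N:7]=[CH:6][S:2]1`: C6-S2 and O4-C8. In the same step S2-C8 drops to a single bond and C6-N7 drops to a double bond, and the five atoms C6, N7, O4, C8 and S2 close up into a ring. That is the plain case, with a bare hydrogen on C6.

Now swap that hydrogen for a vinyl group. This gives `C=C[C:6]#[N+:7][O-:4]` in place of `[CH:6]#[N+:7][O-:4]`, and the other partner, `CC[CH:8]=[S:2]`, stays untouched. The change sits right on C6, an atom that gains a bond in this step. O4 is reached from C6 through N7, and C8 lies one atom beyond that.

Anyone planning this reaction has three things to ask. What does the new group do to the barrier? Does it touch the bond made at C6, the bond made at the other end of the ring, or both? And what happens to the charges on the reacting atoms?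

The barrier comes first, and throughout the level is ωB97M-V/def2-TZVP//B3LYP-D3(BJ)/def2-SVP in the gas phase and the energies are given in electronic energy, unless something else is named; a barrier is counted from the separated molecules. The calculation finds that from the hydrogen member to the vinyl member the barrier in electronic energy above the separated molecules at ωB97M-V/def2-TZVP//B3LYP-D3(BJ)/def2-SVP in the gas phase goes down by 2.5 kcal/mol, from 4.9 kcal/mol to 2.4 kcal/mol.

Next come the two transition states, and for them the charges are IAO charges and the bond orders are of Wiberg's kind, in the IAO basis, at B3LYP-D3(BJ)/def2-SVP. The transition state is early in both members.

The vinyl group stands on C6. The bond to ask about next is C6-S2, the one made at that very atom. The optimised structures have C6-S2 measuring 2.45 Å at the transition state of the hydrogen member and C6-S2 measuring 2.48 Å at the transition state of the vinyl member. Then the other new bond, at the opposite end of the ring from the group: how long is O4-C8? O4-C8 at the transition state of the vinyl member, 2.33 Å, is shorter than that bond at the transition state of the hydrogen member, 2.39 Å.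

Turn now to the atoms themselves, beginning with the pair that meets in C6-S2. At C6, the charge on C6 at the transition state of the hydrogen member, -0.13 e, is more negative than that at the transition state of the vinyl member, 0.05 e. At S2, the charge on S2 at the transition state of the vinyl member, -0.08 e, is more negative than that at the transition state of the hydrogen member, -0.05 e. For the other pair, the two members are about the same in the charge on O4 and the charge on C8, all at the transition state.

Where does the step end? In the calculation, the reaction energy in electronic energy between the separate, relaxed molecules of the two sides at ωB97M-V/def2-TZVP//B3LYP-D3(BJ)/def2-SVP in the gas phase for the hydrogen member, -49.1 kcal/mol, is higher than that for the vinyl member, -50.5 kcal/mol. A second pair of barriers stands beside the first, and the barrier in electronic energy above the separated molecules at B3LYP-D3(BJ)/def2-SVP in the gas phase for the vinyl member, -1.6 kcal/mol, is lower than that for the hydrogen member, 1.0 kcal/mol.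

Of all these, which distance at the transition state goes along with the barrier in this pair?

In this pair the lower barrier in electronic energy above the separated molecules at ωB97M-V/def2-TZVP//B3LYP-D3(BJ)/def2-SVP in the gas phase goes with the shorter O4-C8 distance at the transition state.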